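Which groups sit on or next to the reacting atoms? The step as drawn is `CC(C)O[C:9](=[O:1])[CH:10]=[C:8]=[O:5].c1csc([CH:6]=[O:7])c1>>CC(C)O[C:9]1=[CH:10][C:8](=[O:5])[O:7][C@@H:6](c2cccs2)[O:1]1`.

The step drawn here, read from left to right, is a [4+2] cycloaddition of an alpha-oxoketene with a carbonyl compound to a 1,3-dioxin-4-one.

What does the ketene partner bring? In `CC(C)O[C:9](=[O:1])[CH:10]=[C:8]=[O:5]` an isopropoxy group stands on C9, the carbon of the ester carbonyl, and O1 is the oxygen of that carbonyl. The ketene carbon is C8, and O5 is its oxygen. One carbon bearing a hydrogen, C10, stands between C9 and C8.

What does the carbonyl partner bring? `[O:7]=[CH:6]c1cccs1` is an aldehyde. Its carbon, C6, carries one hydrogen and a thiophene ring, attached through the ring carbon next to sulfur. O7 is the aldehyde oxygen.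

Which bonds are new on the product side? Two bonds form: O1-C6 joins the ester carbonyl oxygen to the aldehyde carbon, and C8-O7 joins the ketene carbon to the aldehyde oxygen.

Which bonds are gone? No pair of atoms bonded on the left is parted on the right, and what changes among them is bond order as drawn. O1-C9 drops to a single bond, C10-C8 drops to a single bond, and C6-O7 drops to a single bond. C9-C10 rises to a double bond.

What stands on the right? `CC(C)O[C:9]1=[CH:10][C:8](=[O:5])[O:7][C@@H:6](c2cccs2)[O:1]1` is one molecule with a six-membered ring of O1, C9, C10, C8, O7 and C6. C6 is drawn there with one defined configuration.

Throughout this class two molecules become one; each reaction energy is the difference between the separate, relaxed molecules of the two sides: what the product side has, less what the reactant side has; the level is B3LYP-D3(BJ)/def2-SVP in the gas phase, for geometries and harmonic frequencies too; free energies are for ideal gases at 298.15 K, each species at 1 atm.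

This step has an electronic reaction energy of -14.7 kcal/mol; in free energy it stands at 3.7 kcal/mol: a correction of +18.4 kcal/mol.

The entropy term alone comes to +15.1 kcal/mol: the product is one molecule where two moved and turned freely, and that motion is now vibration; the rest of the correction, +3.3 kcal/mol, is zero-point energy and thermal enthalpy.

Over all 22,021 computed steps in which two molecules become one, whatever their class, none larger than 28 non-hydrogen atoms, the middle one of the corrections is +18.1 kcal/mol; four in five stay between +16.1 kcal/mol and +19.7 kcal/mol; so a step of no known class is estimated by its electronic reaction energy plus 18.1 kcal/mol, with 2.0 kcal/mol as the margin. The margin is too narrow for some kinds of joining, though, whose correction is only about 15 kcal/mol.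

Set apart as this class, 473 counted steps show a median correction of +19.7 kcal/mol, with +18.8 kcal/mol to +20.5 kcal/mol for four in five; this step lies under that range.

The finer rule puts the reaction energy in free energy of a further step of the class at its electronic reaction energy plus 19.7 kcal/mol, margin 0.9 kcal/mol, as far as that range reaches from the median; a margin here is on the correction alone, not on the reaction energy's own accuracy.

For this step the coarser estimate is 3.4 kcal/mol, the computed value 3.7 kcal/mol: 0.3 kcal/mol away, inside the coarser rule's margin of 2.0 kcal/mol.

With the class's median instead, -14.7 kcal/mol plus 19.7 kcal/mol makes 5.0 kcal/mol, 1.3 kcal/mol away from the computed 3.7 kcal/mol, outside the class's margin of 0.9 kcal/mol; of the two the rule by the count of molecules lands nearer.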